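A: Start with the reactant as drawn, `[H]/N=[C:9](\[CH:2]=C)[CH2:6][C:8](=O)N=C`. The imine carbon C9 carries three things: its nitrogen, the vinyl carbon C2 and the methylene carbon C6. C6 in turn is joined to the acyl carbon C8, which bears the carbonyl oxygen and a nitrogen that is doubly bonded to a terminal methylene.

B: And the products?

A: `N=[C:9]=[CH2:6]` and `C=N[C:8](=O)[CH:2]=C`. The vinyl group ends up on the acyl carbon, so C8-C2 forms. C6-C8 breaks and C9-C2 breaks. C6-C9 rises to a double bond, which leaves a cumulated fragment of nitrogen, C9 and C6.

B: So C2, C9, C6 and C8 are the reacting atoms, a ring of four atoms at the transition state. What would one make of that from the structures alone?

A: A forecaster who saw only the structures reasoned that a four-centre shift would give poor orbital overlap and should therefore cost a great deal. It thought that the gain from the cumulene and the conjugated product would keep the barrier from going further up.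

B: And the sequence?

A: The forecaster pictured the vinyl carbon using its own pi electrons to bond to C8, so that C8-C2 would change before C9-C2. It reasoned that breaking and forming would be staggered, so the path should run in two stages. The forecaster judged that the transition state would be central, since it pictured one bond as largely broken there and the others as only partly changed.

B: Then let us walk the path. Conventions, please.

A: For the energies, unless something else is named, an energy here is an electronic energy at B3LYP-D3(BJ)/def2-SVP in the gas phase, and a barrier is counted from the minimum at the reactant end of the path. On the bonds, bond orders are Wiberg bond orders in the IAO basis.

B: Take a point on the climb and look at the two bonds to C2, with C6-C8 beside them.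

A: In the calculation, at 24% of the stretch of the path in which the bonds change the electronic energy at B3LYP-D3(BJ)/def2-SVP in the gas phase is 63.2 kcal/mol above the minimum at the reactant end of the path, with C8-C2 at 1.93 Å (bond order 0.31), C6-C8 at 1.55 Å (0.91), C9-C2 at 1.84 Å (0.72).

B: Where does the top lie?

A: The transition state comes at 46% of the stretch of the path in which the bonds change. On that position, the blind forecast that the transition state would be central holds: judged by how far the bond changes have come, the transition state is central.

B: How high is it?

A: The path's summit corresponds to a barrier of 82.4 kcal/mol in electronic energy above the minimum at the reactant end of the path at B3LYP-D3(BJ)/def2-SVP in the gas phase. A single point on the same geometry gives a barrier of 84.8 kcal/mol in electronic energy above the minimum at the reactant end of the path at ωB97M-V/def2-TZVP//B3LYP-D3(BJ)/def2-SVP in the gas phase.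

B: Set against the forecaster's figure?

A: The blind forecast of 50.0 kcal/mol for the barrier in electronic energy above the minimum at the reactant end of the path at B3LYP-D3(BJ)/def2-SVP in the gas phase was 32.4 kcal/mol too low.

B: Now the order of the bonds. What of the two at C2?

A: As to the sequence, the blind forecast that C8-C2 would change before C9-C2 along the path does not hold: along the path C9-C2 and C8-C2 change together.

B: And the bond between the methylene and the acyl carbon?

A: Along the path C8-C2 changes before C6-C8, and along the path C9-C2 changes before C6-C8.

B: Does that split the path into parts?

A: Concerning its shape, the blind forecast that the path would run in two stages does not hold: the path has a single stage.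

B: Finish at the product end, then. Where do the three bonds and the energy stand there?

A: The computed path closes like this: at 100% of the stretch of the path in which the bonds change the electronic energy at B3LYP-D3(BJ)/def2-SVP in the gas phase is 40.8 kcal/mol above the minimum at the reactant end of the path, with C8-C2 at 1.49 Å (bond order 1.00), C6-C8 at 2.29 Å (0.11), C9-C2 at 2.73 Å (0.01).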